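How high is the barrier of this step, and is there just one number for it?

Start with what sits around the reacting atoms. In `[CH2:8]=[CH:2][O-:6]`, C8 is the methylene end of a double bond to C2, and C2 carries O6 with the negative charge. In `C/[CH:1]=[CH:5]/[CH:7]=[O:10]`, C1 carries a methyl group and a double bond to C5. C5 is joined to C7, the aldehyde carbon, and C7 has a double bond to O10. The reaction as drawn is `[CH2:8]=[CH:2][O-:6].C/[CH:1]=[CH:5]/[CH:7]=[O:10]>>C[C@H:1]([CH2:8][CH:2]=[O:6])/[CH:5]=[CH:7]/[O-:10]`.

The step drawn here, read from left to right, is a Michael addition of an enolate or phenolate through carbon.

Read the drawing atom by atom. The new bond C8-C1 forms. C8-C2 drops to a single bond, while C2-O6 rises to a double bond. On the other partner, C1-C5 drops to a single bond, C5-C7 rises to a double bond, and C7-O10 drops to a single bond. The negative charge ends on O10.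

Before any calculation, what could one say from these structures alone? The forecaster reasoned that C8 should carry a high-lying occupied orbital and that the carbonyl at C7 should pull density from C1. The forecaster argued that charge must pass from the oxygen into the carbon framework, so the barrier should stay clearly positive. For the reaction energy, the forecaster reasoned that trading a carbon-carbon pi bond for a sigma bond should pay. The new anion was expected to be about as stable as the one consumed. The forecaster thought that weaker solvation of the delocalized product anion would eat into the gain, but it still expected a step that runs downhill.

Now we need an energy, and with it a convention. What follows is electronic energy at ωB97M-V/def2-TZVP on geometries from B3LYP-D3(BJ)/ma-def2-SVP (with p functions on hydrogen) in a conductor-like polarizable continuum model of dimethyl sulfoxide wherever nothing else is named, with each barrier counted from the separated molecules; the geometries were optimised in that medium too. For this saddle point the calculation has a barrier in electronic energy above the separated molecules at ωB97M-V/def2-TZVP//B3LYP-D3(BJ)/ma-def2-SVP (with p functions on hydrogen) in a conductor-like polarizable continuum model of dimethyl sulfoxide that comes to 7.7 kcal/mol. The blind forecast of 6.0 kcal/mol for the barrier in electronic energy above the separated molecules at ωB97M-V/def2-TZVP//B3LYP-D3(BJ)/ma-def2-SVP (with p functions on hydrogen) in a conductor-like polarizable continuum model of dimethyl sulfoxide lies 1.7 kcal/mol under the calculated value and counts as a hit.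

Here the second half of your question begins, because one saddle point can carry several numbers, all of them correct. A barrier is a difference, so it depends on where the count starts. The count above started from the separated molecules. The two partners can also sit together in a complex, and the count can start there. Counted that way, the step has a barrier in electronic energy above the complex of the two partners at ωB97M-V/def2-TZVP//B3LYP-D3(BJ)/ma-def2-SVP (with p functions on hydrogen) in a conductor-like polarizable continuum model of dimethyl sulfoxide that comes to 10.1 kcal/mol.

The distance between the two starting points can also be read at the level used for the geometries. Counted from the complex of the two partners the barrier in electronic energy at B3LYP-D3(BJ)/ma-def2-SVP (with p functions on hydrogen) in a conductor-like polarizable continuum model of dimethyl sulfoxide is 2.1 kcal/mol higher than counted from the separated molecules. Keep basis-set superposition in mind: with a double-zeta basis, partners that sit close use each other's basis functions, so the complex and the saddle point both come out a few kcal/mol too low relative to the separated molecules.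

Now keep the geometries and change only the level that supplies the energy. The barrier in electronic energy above the separated molecules in a conductor-like polarizable continuum model of dimethyl sulfoxide, always with the saddle point and the minima on both sides as optimised at B3LYP-D3(BJ)/ma-def2-SVP (with p functions on hydrogen), comes to 2.6 kcal/mol at B3LYP-D3(BJ)/ma-def2-SVP (with p functions on hydrogen), 3.3 kcal/mol at B3LYP-D3(BJ)/def2-TZVP, 6.4 kcal/mol at M06-2X/def2-TZVP, 2.4 kcal/mol at PBE0-D3(BJ)/def2-TZVP and 7.7 kcal/mol at ωB97M-V/def2-TZVP.

That leaves the question of where the step leads. The step has a reaction energy in electronic energy between the separate, relaxed molecules of the two sides at ωB97M-V/def2-TZVP//B3LYP-D3(BJ)/ma-def2-SVP (with p functions on hydrogen) in a conductor-like polarizable continuum model of dimethyl sulfoxide that comes to -16.8 kcal/mol. The blind forecast of -10.0 kcal/mol for the reaction energy in electronic energy between the separate, relaxed molecules of the two sides at ωB97M-V/def2-TZVP//B3LYP-D3(BJ)/ma-def2-SVP (with p functions on hydrogen) in a conductor-like polarizable continuum model of dimethyl sulfoxide lies 6.8 kcal/mol over the calculated value. The path has a reaction energy in electronic energy between the minima at the two ends of the path at ωB97M-V/def2-TZVP//B3LYP-D3(BJ)/ma-def2-SVP (with p functions on hydrogen) in a conductor-like polarizable continuum model of dimethyl sulfoxide that comes to -14.4 kcal/mol. It also has a reaction energy in electronic energy between the minima at the two ends of the path at B3LYP-D3(BJ)/ma-def2-SVP (with p functions on hydrogen) in a conductor-like polarizable continuum model of dimethyl sulfoxide that comes to -12.6 kcal/mol.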